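`O=[C:8]=[C:1](Cl)Cl.CC(C)(c1ccoc1)[C:4]#[CH:3]>>CC(C)(c1ccoc1)[C:4]1=[CH:3][C:8](=O)[C:1]1(Cl)Cl`

`O=[C:8]=[C:1](Cl)Cl.CC(C)([Si](C)(C)C)[C:4]#[CH:3]>>CC(C)([Si](C)(C)C)[C:4]1=[CH:3][C:8](=O)[C:1]1(Cl)Cl`

Taken from left to right as drawn, each of the two reactions is a [2+2] cycloaddition of a ketene with an alkyne to a cyclobutenone.

Both reactions start from the same ketene, with an oxygen atom on C8 and two chlorine atoms on C1. Both alkynes also share the same end: C3 carries a hydrogen atom, and C4 carries a carbon atom bearing two methyl groups. On the left-hand side of each reaction stand two separate molecules, the ketene and the alkyne. On the right-hand side stands one molecule with a four-membered carbon ring. That ring runs from C1 to C4, on to C3, on to C8 and back to C1. The right-hand side has two bonds that the left-hand side lacks: C1-C4 and C8-C3 are new bonds. C1-C8 drops to a single bond, and the triple bond C3-C4 drops to a double bond. The one changed group hangs on the carbon atom with the two methyl groups. In the 3-furyl member it is a five-membered ring holding one oxygen atom, and in the trimethylsilyl member it is a silicon atom bearing three methyl groups. On both sides of both reactions, this group stands two bonds away from C4, on no atom whose bonds change and next to none.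

The same structures, optimised at B3LYP-D3(BJ)/def2-SVP, are used for both kinds of energy, and the harmonic frequencies come from that level; both reaction energies are defined alike: the difference between the separate, relaxed molecules of the two sides, with the left-hand side subtracted; the reaction energies compared come from the single level B3LYP-D3(BJ)/def2-SVP, for the gas phase; which member has the lower, that is the more negative, reaction energy is said only for differences above 1.0 kcal/mol; in the zero-point-corrected energy each molecule's electronic energy is raised by the zero-point energy of its harmonic vibrations.

The reaction energies in electronic energy are -61.5 kcal/mol (the 3-furyl member) and -62.6 kcal/mol (the trimethylsilyl member), so that the trimethylsilyl member lies 1.1 kcal/mol lower.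

In the zero-point-corrected energy, -57.9 kcal/mol is computed as the reaction energy of the 3-furyl member, -58.4 kcal/mol as that of the trimethylsilyl member; with a difference of 0.5 kcal/mol no lower member is named.

On paper, the trimethylsilyl member's reaction forwards and the 3-furyl member's backwards add up to an exchange, whose energy is the trimethylsilyl member's reaction energy less the 3-furyl member's.

The step from electronic energy to the zero-point-corrected energy changes the reaction energy of the 3-furyl member by +3.6 kcal/mol and that of the trimethylsilyl member by +4.2 kcal/mol; the difference between the two changes by 0.6 kcal/mol, from -1.1 kcal/mol to -0.5 kcal/mol.

For this class the count runs over 83 pairs, which draw on 74 reactions: the median sizes are 4.0 kcal/mol for the shift of a reaction energy and 0.2 kcal/mol for the change of a difference; in eight pairs out of ten the change stays at 0.4 kcal/mol or less; a lower member can be named in electronic energy in 77 pairs: in the zero-point-corrected energy the same member is lower in 74, the other in none, and the call is too close in 3; the pairs counted for the class include this pair.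

On a further pair from this class, the difference in electronic energy serves as the estimate in the zero-point-corrected energy, to within 0.4 kcal/mol eight times out of ten; the lower member stays the lower in 74 of 77 pairs that can be ranked; for a single reaction energy the median shift is 4.0 kcal/mol: at least twice a difference's 0.2 kcal/mol; the counts compare one setting with the other and give no verdict on the harmonic treatment.

The rule, applied to this pair, misses by 0.6 kcal/mol, outside the 0.4 kcal/mol allowed; the ranking that can be given in electronic energy, with the trimethylsilyl member lower, is too close to call in the zero-point-corrected energy.

How often such an estimate holds was counted on some computed cases of the class; for further cases it may hold less often.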